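Which bonds have to be made and broken, and between which labelled atoms, in the step `CO[c:10]1[n:8][n:9][cH:3][n:7][n:11]1.[CH:6]#[CH:5]>>CO[C@:10]12[N:8]=[N:9][C@H:3]([N:7]=[N:11]1)[CH:5]=[CH:6]2`?

The step drawn here, read from left to right, is a Diels-Alder reaction of an azine with an alkyne.

C10-C6 and C3-C5 are the two bonds to be made, and no pair of atoms bonded on the left side is parted on the right side; what changes besides is the order of bonds that stay in place. The left side holds two molecules. One is the tetrazine `CO[c:10]1[n:8][n:9][cH:3][n:7][n:11]1`, a six-membered ring of four nitrogens and two carbons, with C10 and C3 opposite each other in the ring. The other is ethyne, `[CH:6]#[CH:5]`, whose two carbons, C6 and C5, share a triple bond. The right side holds one molecule, the bicyclic adduct `CO[C@:10]12[CH:6]=[CH:5][C@H:3]([N:9]=[N:8]1)[N:7]=[N:11]2`. Its two bridgehead atoms are C10 and C3, and three bridges of two atoms each span them: N8-N9, N11-N7 and C6-C5. Of the former ring bonds, C10-N8, C10-N11, N9-C3 and N7-C3 each drop to a single bond, and N8-N9 and N11-N7 each rise to a double bond. C6-C5 drops to a double bond. At the reacting atoms, C10 bears the methoxy group, and C3, C5 and C6 bear one hydrogen each.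

The geometries, the harmonic frequencies and the energies all come from one level, B3LYP-D3(BJ)/def2-SVP in the gas phase; throughout this class two molecules become one; both reaction energies are taken between the separate, relaxed molecules of the two sides, the reactant side's energy being taken off the product side's; the free energies refer to 298.15 K and to ideal gases at 1 atm each; by the entropy term is meant minus the temperature times the step's change of entropy: plus where entropy falls, minus where it rises.

This step's reaction energy is -36.4 kcal/mol in electronic energy and -22.6 kcal/mol in free energy: a correction of +13.8 kcal/mol.

One molecule is left where two moved and turned freely, their lost motion now vibration: the entropy term alone comes to +11.9 kcal/mol; zero-point energy and thermal enthalpy make up the other +1.9 kcal/mol of the correction.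

Class aside, over 30,148 computed steps in which two molecules become one, none larger than 28 non-hydrogen atoms, the median correction is +18.1 kcal/mol, four in five from +16.0 kcal/mol to +19.8 kcal/mol; without a class to go by, the rule by the count of molecules gives the estimate: the electronic reaction energy plus 18.1 kcal/mol, with a margin of 2.1 kcal/mol. That margin comes from the classes counted, most of them cycloadditions, and does not hold for every class: many steps that join two molecules add only about 15 kcal/mol.

Among 182 counted steps of this class the median correction is +17.7 kcal/mol; +15.7 kcal/mol to +19.3 kcal/mol holds four in five; this step's own correction lies under that range.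

The reaction energy in free energy of a further step of this class is estimated as its electronic reaction energy plus 17.7 kcal/mol, the margin being 2.0 kcal/mol, which is that range's greatest distance from the median and holds at least four in five of the counted corrections; such a margin covers the correction alone and says nothing of how accurate either reaction energy is.

On this step, by the count of molecules alone, -36.4 kcal/mol plus 18.1 kcal/mol gives -18.3 kcal/mol, which lies 4.3 kcal/mol from the computed -22.6 kcal/mol: outside the count's margin of 2.1 kcal/mol.

The class's rule on this step: -36.4 kcal/mol plus 17.7 kcal/mol gives -18.7 kcal/mol, which lies 3.9 kcal/mol from the computed -22.6 kcal/mol, outside the class's margin of 2.0 kcal/mol; on this step the class's rule is the closer of the two.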